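`CO[B:1](OC)[CH2:9]/[CH:6]=[CH:8]/c1cc(F)cc(F)c1`

B1-C8 has to form and B1-C9 has to break in the reaction drawn as `CO[B:1](OC)[CH2:9]/[CH:6]=[CH:8]/c1cc(F)cc(F)c1>>CO[B:1](OC)[C@@H:8](c1cc(F)cc(F)c1)[CH:6]=[CH2:9]`. The step drawn here, read from left to right, is a 1,3-borotropic shift of an allylboron compound.

Read from the left, B1-C8 forms and B1-C9 breaks. The three carbons C9, C6 and C8 are joined in the same order on both sides, and what alters along that chain is the place of its double bond: C9-C6 rises to a double bond, and C6-C8 drops to a single bond. That makes four bonds that change: one forms, one breaks, and two change their order.

Now the groups on these atoms. In the reactant `CO[B:1]([CH2:9]/[CH:6]=[CH:8]/c1cc(F)cc(F)c1)OC`, B1 carries two methoxy groups and is bonded to C9, a methylene carbon with two hydrogens. C9 is joined to C6, which has one hydrogen and a double bond to C8. C8 has one hydrogen and the aryl group, a phenyl ring with a fluorine on each of its two meta positions. The double bond is drawn trans, with C9 at one end and the aryl group at the other.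

In the product `[CH2:9]=[CH:6][C@@H:8]([B:1](OC)OC)c1cc(F)cc(F)c1`, C8 carries four different groups: the boron B1, a hydrogen, the aryl group and C6. It is a stereocentre, drawn with a defined configuration. C6 keeps its one hydrogen and now has a double bond to C9, which has become a terminal methylene end with its two hydrogens. B1 keeps both methoxy groups and is bonded to three atoms on each side of the reaction: two oxygens and one carbon.

No hydrogen changes its carbon, and the aryl group stays on C8 with both fluorines in their places. The reacting atoms are therefore B1, C9, C6 and C8. Of these, B1 bears the two methoxy groups, C8 bears the aryl group, and C9 and C6 bear hydrogens alone beyond the atoms of the chain.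

Energies are electronic, at B3LYP-D3(BJ)/def2-SVP in the gas phase, counted from the minimum at the reactant end of the path; how far a bond has come means the share made of its change in Wiberg bond order between the path's two ends. This step's barrier is 42.5 kcal/mol and its reaction energy +5.1 kcal/mol. The saddle point has B1-C8 at 1.90 Å (bond order 0.46) and B1-C9 at 1.99 Å (bond order 0.40). There the two forming and breaking bonds have come 54% of their way on the mean; in its class, 52 steps computed alike, the median is 54% and eight of ten lie between 51% and 58%: this step lies inside that span. Up to a reaction energy of +5.4 kcal/mol, their median, these steps make up the less uphill half, with saddle points at a median of 53%; the other half at 54%: within a point of each other: in this class the two halves do not part; this step is of the less uphill half. Three classes, computed alike and ordered by their median reaction energies, each with that median and, behind it, the median of how far the bonds have come at its saddle points: a 1,3-dipolar cycloaddition of an azomethine imine to an alkyne, 57 steps: -58.7 kcal/mol, 24%; a 1,3-dipolar cycloaddition of a diazo compound to an alkene, 674 steps: -23.3 kcal/mol, 34%; this step's class, 52 steps: +5.4 kcal/mol, 54%. Eight of ten or more of the steps of this step's class keep within 4 points of its median; allow for as much on a next step of the class. At the more reliable ωB97M-V/def2-TZVP the median reaction energy for the 1,3-dipolar cycloaddition of a diazo compound to an alkene would be about -31 kcal/mol in place of -23.3 kcal/mol.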